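A forecast in this case starts from very little. The forecaster could see the two starting molecules, the product, the bonds that change, the level and the medium; it could see no energy, no length and no orbital of the calculation. The step as drawn is `COC(=O)[CH:3]=[N+:5]=[N-:9].C[C:2]#[C:4]c1cccnc1>>COC(=O)[C@H:3]1[N:5]=[N:9][C:2](C)=[C:4]1c1cccnc1`.

As drawn, from left to right, this step is a 1,3-dipolar cycloaddition of a diazo compound to an alkyne.

Partner A is `COC(=O)[CH:3]=[N+:5]=[N-:9]`, which bears C3, N5 and N9, and partner B is `C[C:2]#[C:4]c1cccnc1`, which bears C2 and C4. C3 carries the ester group and one hydrogen and is joined to N5, which is joined in turn to the terminal N9. In the other molecule C2 carries a methyl group, C4 carries a pyridine ring, and the two carbons are joined by a triple bond. Two bonds form, C3-C4 and N9-C2, and a ring of five atoms closes through C3, N5, N9, C2 and C4. C3-N5 drops to a single bond in the drawing of the product. The ring as drawn has a double bond between C2 and C4 and another between N5 and N9.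

From these structures the forecaster reasoned that C3 would act as the nucleophilic end of the diazo compound and N9 as its electrophilic end. It reasoned that C3 would attack C4 because the neighbouring pyridine ring should stabilize the charge or radical character developing there, but this premise is mistaken, since attack at C4 would build that character on the methyl-bearing C2 instead. The forecaster expected C3-C4 to be well shortened at the transition state, and it expected N9-C2 to remain long. The forecaster judged a disubstituted alkyne to be a sluggish partner, and it expected the barrier to show that. The forecaster concluded that the transition state would be central because both new bonds should still be far from their final lengths and the dipole should be only modestly bent.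

The calculation can now be taken item by item, beginning with the course of the path. The path runs in one stage, with a single imaginary frequency of 467i cm-1 at its saddle point. The reacting atoms form a ring of five atoms there, in the s-cis form, with the oxygen of the non-reacting carbonyl group on the same side of its bond to C3 as the double bond C3-N5.

Two quantities describe the new bonds at the saddle point, their length and their bond order, and the lengths come first. For the new carbon-carbon bond the calculation has C3-C4 measuring 1.50 Å at the product end of the path and C3-C4 measuring 2.27 Å at the transition state. The forecast of 2.25 Å for C3-C4 came out 0.02 Å too short, which counts as a hit. The other new bond comes to N9-C2 measuring 1.43 Å at the product end of the path, and the optimised saddle point has N9-C2 measuring 2.15 Å at the transition state. The forecast of 2.60 Å for N9-C2 came out 0.45 Å too long. In the motion across the saddle point, C3-C4 makes up 54% of the stretching of the two forming bonds in the imaginary mode, while N9-C2 makes up 46% of the stretching of the two forming bonds in the imaginary mode.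

The question of how far the step has travelled goes to the bond orders. The bond orders are of Wiberg's kind, in the IAO basis and the charges are IAO charges, at B3LYP-D3(BJ)/def2-SVP. The bond order of C3-C4 at the transition state, 0.29, and that of N9-C2, 0.33, are about the same. The bonds of the two partners that are giving up bond order stand at a bond order of 1.26 for C3-N5 at the transition state, a bond order of 2.39 for C4-C2 and a bond order of 2.28 for N5-N9. How far have the new bonds come? C3-C4 has made 29% of its change in bond order, and N9-C2 has made 30% of its change in bond order. The two forming bonds have made 29% of their change in bond order on average. The blind forecast that the transition state would be central does not hold: this is an early transition state.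

Three energy questions remain: the frontier orbitals, the cost of reshaping the partners, and the height of the climb. The setting, unless another is named: electronic energy, ωB97M-V/def2-TZVP//B3LYP-D3(BJ)/def2-SVP, the gas phase, with a barrier measured from the complex of the two partners. Partner A has the HOMO of partner A at -6.8 eV at B3LYP-D3(BJ)/def2-SVP and the LUMO of partner A at -2.0 eV at B3LYP-D3(BJ)/def2-SVP. Partner B has the HOMO of partner B at -6.5 eV at B3LYP-D3(BJ)/def2-SVP and the LUMO of partner B at -1.2 eV at B3LYP-D3(BJ)/def2-SVP. Across the pair, the gap from the HOMO of partner A to the LUMO of partner B at B3LYP-D3(BJ)/def2-SVP, 5.6 eV, is larger than the gap from the HOMO of partner B to the LUMO of partner A at B3LYP-D3(BJ)/def2-SVP, 4.5 eV.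

Reshaping the two molecules for the saddle point has its price. The electronic distortion energy of partner A at B3LYP-D3(BJ)/def2-SVP in the gas phase, 22.9 kcal/mol, is larger than that of partner B, 12.9 kcal/mol. Against that cost stands an electronic interaction energy of -19.9 kcal/mol between the two distorted partners at the transition state at B3LYP-D3(BJ)/def2-SVP in the gas phase. The 22.9 kcal/mol of electronic energy to distort partner A, the 12.9 kcal/mol of electronic energy to distort partner B and the electronic interaction energy of -19.9 kcal/mol between them add up to the barrier of 15.9 kcal/mol in electronic energy above the separated molecules at B3LYP-D3(BJ)/def2-SVP in the gas phase.

Between the two ends of the path the calculation places a reaction energy of -39.8 kcal/mol between the minima at the two ends of the path, in electronic energy at ωB97M-V/def2-TZVP//B3LYP-D3(BJ)/def2-SVP in the gas phase. For the ring closure itself the computed climb is a barrier that comes to 27.1 kcal/mol above the complex of the two partners, in electronic energy at ωB97M-V/def2-TZVP//B3LYP-D3(BJ)/def2-SVP in the gas phase. The blind forecast of 19.0 kcal/mol for the barrier in electronic energy above the complex of the two partners at ωB97M-V/def2-TZVP//B3LYP-D3(BJ)/def2-SVP in the gas phase came out 8.1 kcal/mol too low.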